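In `COc1cccc([C:9]2=[C:5](C#N)[C@H:1]3O[C@@H:4]2[CH:2]=[CH:3]3)c1>>COc1cccc([C:9]#[C:5]C#N)c1.o1[cH:1][cH:3][cH:2][cH:4]1`, two bonds have to break, C1-C5 and C4-C9, and no bond is drawn between atoms that stand apart in the reactant. As drawn, from left to right, this step is a retro-Diels-Alder loss of an alkyne from a 7-oxanorbornadiene to a furan.

What becomes of the rest of the skeleton? C1 and C4 are the two carbons joined to the bridging oxygen, and in the reactant they close a six-membered carbon ring with C5, C9, C2 and C3. C5 carries the cyano group and C9 the methoxyphenyl ring. In the products, C9-C5 rises to a triple bond, with the cyano group and the methoxyphenyl ring at the two ends of the alkyne. C1-C3 and C2-C4 gain double-bond character, and C3-C2 drops to a single bond. The oxygen stays bonded to C1 and C4, and with C3 and C2 these atoms make up the five-membered ring of the furan.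

Where do the energies of this step stand? The saddle point and the minima on both sides were optimised at B3LYP-D3(BJ)/def2-SVP. Every other level below is a single point on those geometries.

How high, then, is the saddle point above the reactant? What follows is electronic energy at B3LYP-D3(BJ)/def2-SVP in the gas phase wherever nothing else is named, with each barrier counted from the reactant at its lowest located minimum. The calculation finds a barrier in electronic energy above the reactant at its lowest located minimum at B3LYP-D3(BJ)/def2-SVP in the gas phase that comes to 34.2 kcal/mol.

What separates the two sides of the step? Across the whole step, the computed value is a reaction energy of 14.4 kcal/mol in electronic energy between the separate, relaxed molecules of the two sides at B3LYP-D3(BJ)/def2-SVP in the gas phase.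

The next level in line is B3LYP/def2-SVP. What does it give for the same two quantities? For the saddle point it comes out with a barrier in electronic energy above the reactant at its lowest located minimum at B3LYP/def2-SVP//B3LYP-D3(BJ)/def2-SVP in the gas phase that comes to 33.2 kcal/mol. Across the step stands a reaction energy of 4.6 kcal/mol in electronic energy between the separate, relaxed molecules of the two sides at B3LYP/def2-SVP//B3LYP-D3(BJ)/def2-SVP in the gas phase.

Now another functional on the same basis set: what does PBE0-D3(BJ)/def2-SVP give? On the same geometries the saddle point comes out with a barrier in electronic energy above the reactant at its lowest located minimum at PBE0-D3(BJ)/def2-SVP//B3LYP-D3(BJ)/def2-SVP in the gas phase that comes to 39.7 kcal/mol. For the two sides there is a reaction energy of 23.4 kcal/mol in electronic energy between the separate, relaxed molecules of the two sides at PBE0-D3(BJ)/def2-SVP//B3LYP-D3(BJ)/def2-SVP in the gas phase. How large is the shift against the level of the geometry? Set against B3LYP-D3(BJ)/def2-SVP, PBE0-D3(BJ)/def2-SVP//B3LYP-D3(BJ)/def2-SVP raises the barrier, counted from the reactant at its lowest located minimum, by 5.5 kcal/mol, both in electronic energy in the gas phase.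

The basis set changes next. What comes from PBE0-D3(BJ)/def2-TZVP? On those geometries the saddle point carries a barrier in electronic energy above the reactant at its lowest located minimum at PBE0-D3(BJ)/def2-TZVP//B3LYP-D3(BJ)/def2-SVP in the gas phase that comes to 38.8 kcal/mol. Across the step the calculation arrives at a reaction energy of 20.8 kcal/mol in electronic energy between the separate, relaxed molecules of the two sides at PBE0-D3(BJ)/def2-TZVP//B3LYP-D3(BJ)/def2-SVP in the gas phase. And the shift for this pair of levels? Set against B3LYP-D3(BJ)/def2-SVP, PBE0-D3(BJ)/def2-TZVP//B3LYP-D3(BJ)/def2-SVP raises the barrier, counted from the reactant at its lowest located minimum, by 4.6 kcal/mol, both in electronic energy in the gas phase.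

A third functional closes the series: what does ωB97X-D/def2-TZVP give? For the saddle point there is a barrier in electronic energy above the reactant at its lowest located minimum at ωB97X-D/def2-TZVP//B3LYP-D3(BJ)/def2-SVP in the gas phase that comes to 40.4 kcal/mol. The two sides stand at a reaction energy of 15.9 kcal/mol in electronic energy between the separate, relaxed molecules of the two sides at ωB97X-D/def2-TZVP//B3LYP-D3(BJ)/def2-SVP in the gas phase. What is the shift here? Set against B3LYP-D3(BJ)/def2-SVP, ωB97X-D/def2-TZVP//B3LYP-D3(BJ)/def2-SVP raises the barrier, counted from the reactant at its lowest located minimum, by 6.2 kcal/mol, both in electronic energy in the gas phase.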